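The bonds in question stand in the labelled reaction `C[C@H](NC(=O)c1c(N)ncc2cccnc12)c1cc2ccc[c:9]([Cl:3])c2c(=O)n1-c1ccccc1.c1cc[n-:7]c1>>C[C@H](NC(=O)c1c(N)ncc2cccnc12)c1cc2ccc[c:9](-[n:7]3cccc3)c2c(=O)n1-c1ccccc1.[Cl-:3]`: C9-N7 forms and C9-Cl3 breaks. The drawing shows an attack of an anion on an aromatic carbon that bears a halogen. The pyrrolide is a ring of five atoms, four carbons and one nitrogen. The negative charge is drawn on N7 in the pyrrolide and on Cl3 in the chloride product, and the substrate is drawn neutral. The amide group, the phenyl ring and the stereocentre look alike on both sides.

What has to be known before anybody quotes a barrier for this step? Which kind of energy is meant, and what stands at the zero? A quoted barrier needs both named. Barriers start from the separate molecules, in gas-phase electronic energy, save where noted. Behind the coordinates and energies stands the neural network potential OrbMol v2. How high, then, is the barrier in bare electronic energy? The calculation yields a 3.8 kcal/mol barrier, in electronic energy, above the separate molecules. The path was traced from a single initial conformer.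

What changes once vibrations enter? The treatment of low modes after Grimme gives each vibration an entropy between that of a harmonic oscillator and that of a free rotor, closer to the rotor the softer the vibration, while zero-point energy and enthalpy stay harmonic. In free energy (298 K and 1 atm, Grimme's treatment of low modes), the barrier from the isolated molecules is 12.5 kcal/mol above its value in electronic energy. The barrier itself comes out as a 16.3 kcal/mol barrier, in free energy, above the isolated molecules.

Two partners pose a further question: what if the count begins with them gathered in one minimum? Counting from the partners' complex instead of the separated molecules puts 18.7 kcal/mol on the electronic barrier. The same saddle point then stands at a 22.5 kcal/mol barrier, in electronic energy, above the two partners' complex. Its counterpart is a 21.6 kcal/mol barrier, in free energy, above the two partners' complex.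

What remains to be known about the products? The step shows a reaction energy of -27.9 kcal/mol, in electronic energy, between the path's two minima, with the products together as one complex (a count from the complex of the reactants, not from the isolated molecules). The potential imitates ωB97M-V with def2-TZVPD. A fit to DFT on similar steps lowered the energy of the saddle point by three tenths of a kcal/mol.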